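`O=[c:3]1[o:6][c:4](-c2ccc(Cl)cc2)[n:8][s:7]1>>O=[C:3]=[O:6].Clc1ccc([C:4]#[N+:8][S-:7])cc1`

`C[c:4]1[n:8][s:7][c:3](=O)[o:6]1>>C[C:4]#[N+:8][S-:7].O=[C:3]=[O:6]`

Each of the two reactions drawn here, read from left to right, is a loss of carbon dioxide from a 1,3,4-oxathiazol-2-one to a nitrile sulfide.

What stays the same in both reactions is the five-membered ring: C3, O6, C4, N8 and S7, closed by the bond from S7 back to C3. C3 carries a carbonyl oxygen outside the ring, and that carbon-oxygen bond stays in place. The ring opens at two points: C4-O6 breaks and S7-C3 breaks. No new bond forms between atoms that were apart. These two breaks divide the ring into two fragments. One holds C3, O6 and the carbonyl oxygen; C3-O6 rises to a double bond, and this fragment leaves as carbon dioxide. The other holds C4, N8 and S7 in an open chain, with C4-N8 drawn as a triple bond, a formal positive charge on N8 and a formal negative charge on S7. That chain is the nitrile sulfide. The one group that changes sits directly on C4, an atom that loses a bond: the 4-chlorophenyl member has a benzene ring there, with chlorine para to C4, and the methyl member has a methyl group. Each group stays on C4 in the nitrile sulfide product.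

Either member's barrier starts from the reactant at its lowest located minimum; each structure is the one optimised in the gas phase, and the solvent model is laid on it by a single point; all barriers here are electronic energies from one level, B3LYP-D3(BJ)/def2-SVP; two barriers that lie 1.0 kcal/mol or less apart count as too close to call.

The 4-chlorophenyl member comes to a barrier of 34.2 kcal/mol in the gas phase, the methyl member to one of 33.5 kcal/mol: the two lie 0.7 kcal/mol apart, too close to call.

In a conductor-like polarizable continuum model of toluene, the 4-chlorophenyl member has a barrier of 33.7 kcal/mol and the methyl member one of 32.1 kcal/mol: the two lie 1.6 kcal/mol apart, and the methyl member has the lower barrier.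

The barriers move by -0.5 kcal/mol for the 4-chlorophenyl member and by -1.4 kcal/mol for the methyl member between the gas phase and the conductor-like model of toluene; the methyl member's barrier less the 4-chlorophenyl member's makes a gap of -0.7 kcal/mol before the change and of -1.6 kcal/mol after, a move of 0.9 kcal/mol.

Over 189 counted pairs, made of 157 reactions of this class, the same change of medium moves a barrier by 0.5 kcal/mol in the median and a pair's gap by 0.3 kcal/mol, sizes without sign; eight of ten gaps move by 0.6 kcal/mol or less; the order that is called in the gas phase, in 73 pairs, stands in the conductor-like model of toluene in 63, is turned round in none and is too close to call in 10; this pair is among those counted.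

For a further pair of this class, take the gap in the gas phase as the estimate of the gap in the conductor-like model of toluene, usually to within 0.6 kcal/mol; against a gap's 0.3 kcal/mol, a barrier's own median move is 0.5 kcal/mol: more, but not twice as much; the 0.6 kcal/mol comes from the spread of the gaps' moves and holds nothing of the error of the continuum model.

Here the gap moves by 0.9 kcal/mol and so lies beyond the 0.6 kcal/mol that eight of ten keep; the order of the two is too close to call in the gas phase and called in the conductor-like model of toluene, with the methyl member the lower.

How often such an estimate holds was counted on some computed cases of the class; for further cases it may hold less often.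

The gas-phase barriers are better taken from ωB97M-V/def2-TZVP, which on the same geometries gives 42.0 kcal/mol for the 4-chlorophenyl member and 40.1 kcal/mol for the methyl member. By those values the methyl member has the lower barrier.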